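In the reaction `N/C=[C:3](N)/[CH:1]=[N:5]/O>>[H]/[C-:1]=[N+:5](O)/[C:3](N)=C/N`, an amino group sits on C3 and a hydroxyl group on N5, and the neighbouring C1 bears one hydrogen. In this step, as in every member of its class, a carbon-nitrogen bond forms and a carbon-carbon bond breaks; the members are steps that start from one molecule, all from two public data sets and recomputed here. Membership goes by the changing bonds and by which of them share an atom, not by what else the molecule bears; the largest member has 10 non-hydrogen atoms. The reactant, `N/C=[C:3](N)/[CH:1]=[N:5]/O`, is an open molecule of seven non-hydrogen atoms with no ring. C3 carries a double bond to a carbon that bears a second amino group, and a single bond to C1. C1 is doubly bonded to N5, and it is the link between C3 and N5. No atom of the reactant bears a formal charge. Both changing bonds end at C3: C3-C1 breaks and C3-N5 forms. In the product, `[H]/[C-:1]=[N+:5](O)/[C:3](N)=C/N`, the new C3-N5 bond ties the alkene carbon C3 directly to nitrogen. C1 is now bonded to N5 and one hydrogen alone and carries a formal negative charge, and N5, bonded to C1, C3 and the hydroxyl group, carries a formal positive charge. B3LYP-D3(BJ)/def2-SVP, gas phase, for energies, geometries and harmonic frequencies alike; in this class one molecule passes through the saddle point, and both barriers count from the minimum at the reactant end of the path. The zero-point energy is the vibrational energy left at absolute zero; the saddle point's share less the starting point's is added to the electronic barrier. The electronic barrier of this step, 83.8 kcal/mol, becomes 80.8 kcal/mol with zero-point energy: the correction amounts to -3.0 kcal/mol. 250 steps of the class are counted: their median correction is -2.1 kcal/mol, and four of five run from -3.1 kcal/mol to -1.7 kcal/mol; this step's correction lies inside that range. For a further step of the class: its electronic barrier less 2.1 kcal/mol, margin 1.0 kcal/mol: enough in at least four of five counted steps. For this step the median correction gives 81.7 kcal/mol, the computed barrier 80.8 kcal/mol: a gap of 0.9 kcal/mol, inside the margin.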